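For the bonds to be made and broken, take the drawing with its atom labels: `C[C@H:3](C1CCCC1)[C:6](=O)[N:7]=[N+:5]=[N-:8]>>C[C@H:3](C1CCCC1)[N:7]=[C:6]=O.[N:5]#[N:8]`. As drawn, from left to right, this step is a Curtius rearrangement.

One bond forms, C3-N7, and two break, C3-C6 and N7-N5. The left side is a single molecule, an acyl azide. C3 carries a hydrogen, a methyl group and a cyclopentyl ring of five carbons, and it is a stereocentre as drawn. It is also bonded to the carbonyl carbon C6, which holds a double bond to oxygen and a single bond to N7. The azide chain is N7, N5, N8: N7 is double-bonded to N5, which bears a positive formal charge, and N5 is double-bonded to N8, which bears a negative one.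

The right side is two molecules. One is an isocyanate, in which C3 has passed from C6 to N7. C6-N7 rises to a double bond, and C6 stands between N7 and oxygen with a double bond to each. N7 has two partners, C3 and C6, and no formal charge. The other molecule is molecular nitrogen: N5 and N8 share a triple bond, and neither atom bears a formal charge.

The comparison is of electronic energies in the gas phase; reaction energies are differences between the separate, relaxed molecules of the two sides; the geometries come from B3LYP-D3(BJ)/def2-SVP and stay the same at both levels. For this step the calculation gives a reaction energy of -48.0 kcal/mol at B3LYP/def2-SVP and of -45.9 kcal/mol at B3LYP-D3(BJ)/def2-SVP; that is a shift of +2.1 kcal/mol. For this class (224 counted steps), the median shift is +3.2 kcal/mol and eight of ten fall between +2.4 kcal/mol and +3.8 kcal/mol; this step is among those counted and lies under that span. Given a further step of the class, add 3.2 kcal/mol to the value at B3LYP/def2-SVP, and the result estimates its reaction energy at B3LYP-D3(BJ)/def2-SVP, give or take 0.8 kcal/mol, that span's farthest reach from its median; what the margin covers is the shift's spread among the counted steps, not the error of either level. For this step the rule yields -48.0 kcal/mol plus 3.2 kcal/mol, that is -44.8 kcal/mol; the calculation at B3LYP-D3(BJ)/def2-SVP has -45.9 kcal/mol; the difference, 1.1 kcal/mol, is outside the margin. On the same geometries the more reliable ωB97M-V/def2-TZVP gives this step a reaction energy of -54.6 kcal/mol.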